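`C[C@@H:9]([OH:8])[C@H:6](C#N)[CH3:1]`

Which bonds have to be made and broken, from H8-H1 to C9-C6? Read them off the drawing: `C[C@@H:9]([OH:8])[C@H:6](C#N)[CH3:1]>>C[CH:9]=[O:8].N#C[CH:6]=[CH2:1].[H][H]`. The steps of one class all share one pattern of changing bonds between the same elements; in this step a hydrogen-hydrogen bond forms, a carbon-carbon bond breaks, a carbon-hydrogen bond breaks, a hydrogen-oxygen bond breaks, a carbon-carbon single bond becomes a double bond and a carbon-oxygen single bond becomes a double bond; the members are steps that start from one molecule, taken from two public data sets and computed anew. In the steps of one class the same bonds change and the same ones share an atom; the members have at most 8 non-hydrogen atoms.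

What do you start from? A single open-chain molecule, a nitrile that carries a hydroxyl group. C9 bears that hydroxyl group, O8-H8, along with a methyl group and one hydrogen. Its neighbour C6, joined to it by the C9-C6 bond, bears the cyano group, one hydrogen and C1, a methyl carbon. Where does H1 come from? From C1, through the C1-H1 bond, which breaks. And H8? From O8, through the O8-H8 bond, which breaks as well. You can see these two hydrogens joined in the new H8-H1 bond, and they leave as a hydrogen molecule. The C9-C6 bond breaks, and the carbon chain parts into two fragments.

What do you have at the end? Three molecules. C9-O8 rises to a double bond, and C9, with its methyl group and hydrogen, is now the carbonyl carbon of acetaldehyde. C6-C1 rises to a double bond, and C6, with its cyano group and hydrogen, now belongs to acrylonitrile, with a methylene end at C1. At the saddle point the reacting atoms form a ring of six atoms: C1, C6, C9, O8, H8 and H1.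

In this class one molecule passes through the saddle point; level, geometries and harmonic frequencies: B3LYP-D3(BJ)/def2-SVP, gas phase; both barriers count from the minimum at the reactant end of the path. Vibrations keep half a quantum each even at absolute zero: the zero-point energy; its change on the way to the saddle point goes into the barrier. A correction of -7.5 kcal/mol leads from this step's barrier of 77.1 kcal/mol in electronic energy to 69.6 kcal/mol with zero-point energy. 41 of this class's steps give a median correction of -7.3 kcal/mol; their middle four fifths span -8.4 kcal/mol to -6.2 kcal/mol; the step told here lies inside that range. A margin of 1.1 kcal/mol around the electronic barrier less 7.3 kcal/mol took in at least four in five of these steps: keep it for a further step. Applied here the rule yields 69.8 kcal/mol, the calculation 69.6 kcal/mol; that leaves 0.2 kcal/mol, which is inside the margin. This step's electronic barrier is better taken from ωB97M-V/def2-TZVP, which on the same geometries gives 88.3 kcal/mol.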